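`CC(C)[C:3](C)=[C:4]=O.FC(F)C[CH:6]=[O:9]>>CC(C)[C@@:3]1(C)[C:4](=O)[O:9][C@H:6]1CC(F)F`

`CO[C:3](C)=[C:4]=O.FC(F)C[CH:6]=[O:9]>>CO[C@@:3]1(C)[C:4](=O)[O:9][C@H:6]1CC(F)F`

Taken from left to right as drawn, the one reaction is a [2+2] cycloaddition of a ketene with a carbonyl compound to a beta-lactone and so is the other.

The isopropyl member and the methoxy member have the same carbonyl compound on the left-hand side: C6 is double-bonded to O9 and carries a difluoroethyl chain. The second molecule on the left-hand side of each is a ketene, in which C3 is double-bonded to C4, C4 is double-bonded to an oxygen atom, and C3 also bears a methyl group. The right-hand side of each is a single molecule, a beta-lactone with a four-membered ring. It has two bonds that the left-hand side has not: C3-C6 and C4-O9. No connection between atoms is gone, but C3-C4 drops to a single bond, and C6-O9 drops to a single bond. The one group that is changed stands on C3, an atom whose bonds change. In the isopropyl member it is an isopropyl group, attached through its central carbon; in the methoxy member it is a methoxy group, attached through its oxygen. On the right-hand side this group is still on C3, now a ring atom bonded to C4 and C6.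

The four numbers rest on the structures optimised at B3LYP-D3(BJ)/def2-SVP, on which the harmonic frequencies are computed at the same level; the level B3LYP-D3(BJ)/def2-SVP and the gas phase are common to the four reaction energies; a difference of 1.0 kcal/mol or less is too close to call; above that, the lower reaction energy is the more negative or less positive one; one definition serves both members: right-hand side less left-hand side, taken between the separate, relaxed molecules of the two sides; a molecule's zero-point-corrected energy takes in, beside the electronic energy, the energy that its harmonic vibrations keep at absolute zero.

The isopropyl member's reaction energy in electronic energy amounts to -35.8 kcal/mol, the methoxy member's to -44.4 kcal/mol: a difference of 8.6 kcal/mol, and the methoxy member lies lower.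

In the zero-point-corrected energy the reaction energy of the isopropyl member is -31.0 kcal/mol and that of the methoxy member -39.7 kcal/mol: the methoxy member is lower in reaction energy by 8.7 kcal/mol.

Subtracting the isopropyl member's reaction energy from the methoxy member's gives the energy of a formal exchange: the methoxy member's reaction forwards, the isopropyl member's backwards.

The shifts from electronic energy to the zero-point-corrected energy are +4.8 kcal/mol (the isopropyl member) and +4.7 kcal/mol (the methoxy member); the difference was -8.6 kcal/mol and becomes -8.7 kcal/mol: a change of 0.1 kcal/mol.

For this class the count runs over 461 pairs, which draw on 357 reactions: a pair's difference changes by a median of 0.2 kcal/mol, against 4.8 kcal/mol for a reaction energy alone, both as sizes; in eight pairs out of ten the change is 0.4 kcal/mol or less; of 393 pairs with a lower member in electronic energy, that member is still the lower in the zero-point-corrected energy in 388, the other one in none, and the call is too close in 5; that count includes this pair.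

If the pair is a new one of this class, take the difference as it stands in electronic energy and use that value in the zero-point-corrected energy: eight pairs out of ten stay within 0.4 kcal/mol; the lower member stays the lower in 388 of 393 pairs that can be ranked; for a single reaction energy the median shift is 4.8 kcal/mol, two times the difference's 0.2 kcal/mol or more; what is measured is the change of the kind of energy, not the error of the harmonic treatment.

Carried over unchanged, this pair's difference would be off by 0.1 kcal/mol, within the 0.4 kcal/mol allowed; the ranking is the same both times: the methoxy member lies lower in electronic energy and in the zero-point-corrected energy.

How often such an estimate holds was counted on some computed cases of the class; for further cases it may hold less often.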